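`[Pd+:6]<-1(<-[P:5](CCC[P:4]1(C)C)(C)C)[C@H:1](C(=O)OC)[CH2:3]c1sc(/C=C/C(=O)c2ccc(N(C)C)cc2)cc1`

The organic partner is an alkyl group attached to Pd6 through C1, a carbon that also carries a methyl ester. Its neighbour C3 carries H3, another hydrogen and a thiophene ring, and that ring leads on through an enone to a benzene ring bearing a dimethylamino group. The whole step, from the alkyl complex to the alkene hydride complex, reads `[Pd+:6]<-1(<-[P:5](CCC[P:4]1(C)C)(C)C)[C@H:1](C(=O)OC)[CH2:3]c1sc(/C=C/C(=O)c2ccc(N(C)C)cc2)cc1>>[PdH+:6]<-1<-2(<-[P:4](C)(CCC[P:5]2(C)C)C)<-[CH:3](c2sc(/C=C/C(=O)c3ccc(N(C)C)cc3)cc2)=[CH:1]1C(OC)=O`. What happens here is a beta-hydride elimination at cationic palladium. In the starting complex Pd6 bears bis(dimethylphosphino)propane, and P4 and P5 close a ring with the metal. The source of energies and structures is OrbMol v2 (a neural network potential). As drawn, Pd6-H3 forms, and C3-H3 breaks; C3 joins Pd6 as part of the bound alkene. The ester, the thiophene ring, the enone and the aminophenyl ring ride along untouched, and C1 stays attached to the metal as the other end of the alkene. This is one step of the cycle, from a complex taken as already formed. The complex is a singly charged cation, computed without a counterion.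

The drawing leaves some questions open. Does anything beyond C1 and the phosphorus atoms touch Pd6 at the start? At the start H3 and C3 are held by Pd6 in an agostic contact that is not drawn. Which atoms stand opposite each other on the metal? At the start C1 stands across Pd6 from P4, at the end the former H3 from P5; rearranged forms were not examined. How do the ester and the thiophene ring lie on the new alkene? The bound alkene ends with its two groups on opposite sides of the double bond.

Now the shape, beginning with the moving hydrogen. C3-H3 is 1.20 Å in the starting form and 1.71 Å at the top of the barrier, and Pd6-C3 passes from 2.31 Å in the starting form to 2.28 Å at the top of the barrier. Pd6-H3 runs from 1.59 Å at the top of the barrier to 1.57 Å in the final form. The chain answers as H3 leaves. Pd6-C1 passes from 2.06 Å in the starting form to 2.16 Å at the top of the barrier and to 2.30 Å in the final form. At the top of the barrier C1-C3 is 1.41 Å; it is 1.49 Å in the starting form and 1.37 Å in the final form. The phosphorus atoms respond in turn. Pd6-P5 is 2.26 Å in the starting form, 2.33 Å at the top of the barrier and 2.36 Å in the final form, and Pd6-P4 runs from 2.34 Å in the starting form to 2.28 Å at the top of the barrier and to 2.24 Å in the final form. At the top of the barrier the angle C1-Pd6-P5 comes to 98°; it is 99° in the starting form and 93° in the final form.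

For the energies, a correction enters first. OrbMol v2 approximates ωB97M-V/def2-TZVPD; a small network trained at this level on similar steps corrected the electronic energies. The electronic energies contain no zero-point energy, while a hydrogen moves in this step. Counting starts at the starting form, in gas-phase electronic energy, where nothing else is named. H3 crosses from C3 to Pd6 over a 4.2 kcal/mol barrier in electronic energy. One initial conformer stands behind the barrier. The same passage carries a barrier that comes to 2.5 kcal/mol in free energy (298 K, one atmosphere, Grimme's treatment of low modes). The thermal terms come from the potential without the correction. The end minus the start comes to 0.9 kcal/mol in electronic energy, and the two count as level, and the free energy of the step at 298 K comes to 0.2 kcal/mol.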